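`C=C[C:6]#[N+:1][O-:8].CC[C:3](C)=[S:5]`

Take the ring of atoms in which the bonds change: at the saddle point of this step five atoms stand in it, C6, N1, O8, C3 and S5. Here is the reaction as drawn, with those labels on it: `C=C[C:6]#[N+:1][O-:8].CC[C:3](C)=[S:5]>>C=C[C:6]1=[N:1][O:8][C@:3](C)(CC)[S:5]1`. The step drawn here, read from left to right, is a 1,3-dipolar cycloaddition of a nitrile oxide to a thiocarbonyl group.

What are you looking at on the left? One molecule, `C=C[C:6]#[N+:1][O-:8]`, is the nitrile oxide, with a triple bond between C6 and N1, a formal positive charge on N1 and a formal negative charge on O8. Its partner, `CC[C:3](C)=[S:5]`, is a thioketone, with its double bond between C3 and S5.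

Which atom meets which? Follow the labels. S5 joins C6 and O8 joins C3, so C6-S5 forms and O8-C3 forms. Two bonds form, then, and each ties one end of the nitrile oxide to one end of the thiocarbonyl group. Does anything break? No bond is lost as drawn. C6-N1, a triple bond on the left, stands as a double bond in the product, and S5-C3 drops to a single bond. The formal charges on N1 and O8 are gone on the right. The product, `C=C[C:6]1=[N:1][O:8][C@:3](C)(CC)[S:5]1`, closes a ring that runs C6, N1, O8, C3, S5 and back to C6.

What does this step bear at the reacting atoms? On the nitrile oxide, C6 carries a vinyl group, and the carbon-carbon double bond of that group stands unchanged in the product. N1 and O8 carry no substituent. On the thioketone, C3 carries a methyl group and an ethyl group and no hydrogen, and S5 is bonded to C3 alone. So the sulfur goes to the carbon with the vinyl group, and the oxygen goes to the carbon with the two alkyl groups. In the product C3 has four different neighbours, O8, S5, the methyl group and the ethyl group, and the drawing gives one configuration at that centre.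

Energies are electronic, at B3LYP-D3(BJ)/def2-SVP in the gas phase, counted from the complex of the two partners; how far a bond has come means the share made of its change in Wiberg bond order between the path's two ends. 8.1 kcal/mol is the barrier, -33.2 kcal/mol the reaction energy. At the saddle point C6-S5 measures 2.49 Å (bond order 0.26) and O8-C3 measures 2.32 Å (bond order 0.21). On the mean the two forming bonds have come 24% of their way at the saddle point; the 64 steps of its class computed alike show a median of 23%, eight of ten between 18% and 24%: this step lies at the upper edge of that span, within a point of its end. Up to a reaction energy of -35.4 kcal/mol, their median, these steps make up the more downhill half, with saddle points at a median of 20%; the other half at 24%: in this class the bonds have come less far at the saddle points of the more downhill steps; this step is of the less downhill half. Three classes computed alike, in the order of their median reaction energies, each with that median and with the median of how far the bonds have come at its saddle points: this step's own class, 64 steps: -35.4 kcal/mol, 23%; 153 steps of the kind a hetero-Diels-Alder reaction of a heterodiene with an alkene: -28.7 kcal/mol, 36%; 167 steps of the kind a [2+2] cycloreversion of a beta-lactone to a ketene and a carbonyl compound: +25.3 kcal/mol, 62%. On a next step of this step's class allow for 5 points to either side of the class's median: eight of ten or more of its steps lie within that; less far the more downhill that next step is. B3LYP-D3(BJ)/def2-SVP puts this step's reaction energy too high: on the same geometries ωB97M-V/def2-TZVP gives -42.9 kcal/mol. At ωB97M-V/def2-TZVP the median reaction energy for this step's class would be about -45 kcal/mol in place of -35.4 kcal/mol.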